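`O=[c:9]1[o:2][c:8](-c2ccc(-c3cc(F)cc(F)c3)s2)[n:4][s:3]1`

On C8 of the ring sits a thiophene, on C9 a carbonyl oxygen, and the step as drawn is `O=[c:9]1[o:2][c:8](-c2ccc(-c3cc(F)cc(F)c3)s2)[n:4][s:3]1>>O=[C:9]=[O:2].Fc1cc(F)cc(-c2ccc([C:8]#[N+:4][S-:3])s2)c1`.

The step drawn here, read from left to right, is a loss of carbon dioxide from a 1,3,4-oxathiazol-2-one to a nitrile sulfide.

What is the ring made of? The heterocycle has five ring atoms: two carbons, one oxygen, one nitrogen and one sulfur. It runs C9, O2, C8, N4, S3 and closes on C9. Three atoms stand around C9: O2, S3 and the carbonyl oxygen. Three stand around C8 as well: O2, N4 and a thiophene carbon.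

What lies beyond C8? The thiophene is joined to C8 through a carbon next to its sulfur. The other carbon next to that sulfur bears a phenyl ring. This phenyl ring carries two fluorine atoms, each meta to the link to the thiophene. Every bond of the thiophene and of the phenyl ring stays as drawn.

Which bonds change? Two ring bonds break: C8-O2 and S3-C9. The ring is thus cut at two places, into one fragment of C9, O2 and the carbonyl oxygen and another of C8, N4 and S3. C9-O2 rises to a double bond.

What is new in the products? In carbon dioxide, C9 stands at the centre, with one double bond to O2 and another to the former carbonyl oxygen. In the other product, C8-N4 is a triple bond, and C8 bears the thiophene and N4 alone. S3 now stands at the end of the chain, bonded to N4 alone. The formal charges are drawn as plus on N4 and minus on S3.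

Counted from the reactant at its lowest located minimum: electronic energies, gas phase, geometries from B3LYP-D3(BJ)/def2-SVP throughout.

-0.4 kcal/mol: by so much this step's barrier moves from B3LYP-D3(BJ)/def2-SVP, 34.2 kcal/mol, to B3LYP-D3(BJ)/def2-TZVP, 33.8 kcal/mol.

Eight of ten of the 97 steps of its class computed alike show a move between -0.8 kcal/mol and -0.3 kcal/mol, with a median of -0.6 kcal/mol: this step lies inside that span.

The barrier at B3LYP-D3(BJ)/def2-SVP with the class's median added came within 0.3 kcal/mol of the barrier at B3LYP-D3(BJ)/def2-TZVP in eight of ten or more of these steps: allow for as much on a next step of the class.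

Tried on this step: 33.6 kcal/mol expected, 33.8 kcal/mol found at B3LYP-D3(BJ)/def2-TZVP: off by 0.2 kcal/mol, inside the allowance. On the same geometries the more reliable ωB97M-V/def2-TZVP gives this step a barrier of 42.6 kcal/mol.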